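`CC(=O)[CH:5]=[N+:1]=[N-:9].CC[C:6](C)=[S:2]`

Start with the ring of five atoms in which the bonds change: C5, N1, N9, C6 and S2. Here is the step as drawn: `CC(=O)[CH:5]=[N+:1]=[N-:9].CC[C:6](C)=[S:2]>>CC[C@@:6]1(C)[N:9]=[N:1][C@@H:5](C(C)=O)[S:2]1`. As drawn, from left to right, this step is a 1,3-dipolar cycloaddition of a diazo compound to a thiocarbonyl group. Partner A is `CC(=O)[CH:5]=[N+:1]=[N-:9]`, which bears N1, C5 and N9, and partner B is `CC[C:6](C)=[S:2]`, which bears S2 and C6.

You have the drawing, so read it before you reach for any number. C5 carries a hydrogen and the acetyl group, and C6 carries a methyl and an ethyl group. These groups stay outside the ring. Now walk round the product: C6, N9, N1, C5, S2, and back to C6. S2 is joined to C5 and N9 is joined to C6, so two new bonds form, C5-S2 and N9-C6. C5-N1 drops to a single bond, and S2-C6 drops to a single bond. In partner A, N1 carries a formal positive charge and N9 a formal negative one, and the drawn product carries neither.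

What do you need to ask? Do the two new bonds grow in one stage, or does one run ahead of the other? How far has each come at the transition state? Which partner passes charge to which?

What does the path do? The path runs in one stage, and along the path N9-C6 and C5-S2 change together. Now stop at the saddle point, where the calculation finds a single imaginary frequency of 366i cm-1 and 2.45 Å for C5-S2 and 2.11 Å for N9-C6 at the transition state. Set those beside the finished ring, with C5-S2 measuring 1.85 Å at the product end of the path and N9-C6 measuring 1.48 Å. In the saddle-point structure the non-reacting carbonyl group on C5 is s-cis, its oxygen on the same side of its bond to C5 as the double bond C5-N1.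

Bond orders are Wiberg bond orders in the IAO basis and charges are IAO charges, at B3LYP-D3(BJ)/def2-SVP. How far has each new bond come? The optimised structure has C5-S2 with a bond order of 0.35 at the transition state and N9-C6 with a bond order of 0.37. At the transition state, N9-C6 and C5-S2 are about equally far along. The three remaining bonds of the ring show C5-N1 with a bond order of 1.28 at the transition state, S2-C6 with a bond order of 1.45 and N1-N9 with a bond order of 2.26. And where does this point lie between the two ends? The transition state is early, and on average the two forming bonds stand at 37% of their change in bond order at the transition state.

Which way does charge move? Partner A has given up 0.11 e of charge at the transition state, and partner B has taken up 0.11 e of charge at the transition state. On partner A, take C5: the path goes from C5 with a charge of -0.28 e at the reactant end of the path to C5 with a charge of -0.16 e at the transition state.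

How high is the climb, then? Unless something else is named, an energy here is an electronic energy at ωB97M-V/def2-TZVP on geometries from B3LYP-D3(BJ)/def2-SVP in the gas phase, and a barrier is counted from the separated molecules. The calculation gives a 10.1 kcal/mol barrier in electronic energy above the separated molecules at ωB97M-V/def2-TZVP//B3LYP-D3(BJ)/def2-SVP in the gas phase. And where does the step end? The computed step ends with a -26.3 kcal/mol reaction energy in electronic energy between the separate, relaxed molecules of the two sides at ωB97M-V/def2-TZVP//B3LYP-D3(BJ)/def2-SVP in the gas phase.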